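What can a drawing vouch for, and where does its authority stop? The reaction as drawn is `CO[C:2]1=[N:7][C@@H:5](c2cccnc2)[CH2:9]1>>CO[C:2](/[N:7]=[CH:5]/c1cccnc1)=[CH2:9]`. Read the left side atom by atom. The four-membered ring holds C2, N7, C5 and C9. C2 carries the methoxy group through its oxygen and is joined to N7 by a double bond. C5 carries one hydrogen and a pyridine ring, attached at the carbon meta to the pyridine nitrogen, and it is a stereocentre as drawn. C9 is a methylene group that links C5 to C2 and carries nothing else.

Now the right side. The four-membered ring is gone, and an open chain runs C9, C2, N7, C5. C9-C5 breaks. C9-C2 rises to a double bond, N7-C5 rises to a double bond, and C2-N7 drops to a single bond. The methoxy group stays on C2 and the pyridine ring stays on C5. No hydrogen moves: C9 keeps two and C5 keeps one.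

As drawn, from left to right, this step is a four-electron ring opening of a 1-azetine.

A careful reader now asks what the drawn structures leave open. How high is the barrier between the two ends? Where along the path does the transition state lie? Does the path pass through an intermediate, or does it run straight through? How long is the breaking bond at a given point, and how much of its bond order remains there? What is the energy difference between the two ends?

The terms have to be fixed before any number can be trusted. What follows is electronic energy at B3LYP-D3(BJ)/def2-SVP in the gas phase wherever nothing else is named, with each barrier counted from the minimum at the reactant end of the path. The charges are IAO charges and the bond orders are of Wiberg's kind, in the IAO basis.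

The bond to watch is C9-C5, the one link that the drawing removes outright. Its length and its bond order are the two things to check on the climb. In the calculation, 27% into the stretch of the path in which the bonds change, the electronic energy at B3LYP-D3(BJ)/def2-SVP in the gas phase stands at 25.5 kcal/mol above the minimum at the reactant end of the path; C9-C5 is 2.01 Å long (bond order 0.73).

One point on the slope leaves the summit open, so the next thing to establish is the height of the path. The computed climb comes out as a 29.0 kcal/mol barrier in electronic energy above the minimum at the reactant end of the path at B3LYP-D3(BJ)/def2-SVP in the gas phase, with a 34.1 kcal/mol barrier in electronic energy above the minimum at the reactant end of the path at ωB97M-V/def2-TZVP//B3LYP-D3(BJ)/def2-SVP in the gas phase beside it.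

And where does that summit lie? For the optimised saddle point, the transition state comes at 42% of the stretch of the path in which the bonds change. Judged by how far the bond changes have come, the transition state is central.

Is there a second barrier or an intermediate to allow for? The path has a single stage.

Past the summit, the thing to look at is again C9-C5: what is left of it? On the computed path, 95% into the stretch of the path in which the bonds change, the electronic energy at B3LYP-D3(BJ)/def2-SVP in the gas phase stands at 13.5 kcal/mol above the minimum at the reactant end of the path; C9-C5 is 2.59 Å long (bond order 0.14).

The point at 95% of that stretch is not the path's end: its energy stands 14.7 kcal/mol above the minimum at the product end of the path. The step comes with a reaction energy in electronic energy between the minima at the two ends of the path at B3LYP-D3(BJ)/def2-SVP in the gas phase that comes to -1.2 kcal/mol. B3LYP-D3(BJ)/def2-SVP puts this step's reaction energy too low: on the same geometries ωB97M-V/def2-TZVP gives +5.3 kcal/mol. In electronic energy the path therefore ends above its start, not below. A path's ends need not be the lowest conformers: between the lowest located minima of the two sides, ωB97M-V/def2-TZVP gives an electronic reaction energy of +1.2 kcal/mol.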